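`C[C:5](=[O:9])/[CH:7]=[C:8](/c1ccccc1)[CH3:4]>>C/[C:5]([OH:9])=[CH:7]/[C:8](c1ccccc1)=[CH2:4]`

`C[C:5](=[O:9])/[CH:7]=[C:8](/c1ccc(C(F)(F)F)cc1)[CH3:4]>>C/[C:5]([OH:9])=[CH:7]/[C:8](c1ccc(C(F)(F)F)cc1)=[CH2:4]`

The pair shown is made of two reactions of a single class: from left to right as drawn, a [1,5] sigmatropic shift of hydrogen from a methyl group, cis to the carbonyl group, to the oxygen of an enone or enal, giving a dienol each time.

The phenyl member and the 4-(trifluoromethyl)phenyl member share one set of reacting atoms, C4, C5, C7, C8, O9 and H4, and one set of bond changes. On the left-hand side of each stands an enone: C5 carries a methyl group and the carbonyl oxygen O9, a single bond joins C5 to C7, a double bond joins C7 to C8, and C8 bears the methyl carbon C4, which holds H4. On the right-hand side of each stands a dienol, with its hydroxyl oxygen O9 on C5 and its methylene end C4 on C8. The right-hand side has the bond H4-O9, which forms, and lacks the bond H4-C4, which breaks. C4-C8 and C7-C5 each rise to a double bond, while C8-C7 and C5-O9 each drop to a single bond. The one group that is changed is the ring on C8: a plain phenyl ring in the phenyl member, and in the 4-(trifluoromethyl)phenyl member a phenyl ring with a trifluoromethyl group at its para position. The ring stands directly on C8, an atom whose bonds change, on both sides: on the left-hand side C8 is double-bonded to C7, on the right-hand side to C4. The trifluoromethyl group sits further off, on the ring carbon opposite the one bonded to C8.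

Either member's reaction energy is a difference between the reactant and the product, each at its lowest located minimum: right-hand side less left-hand side; reaction energies are ranked with their signs, the more negative being the lower, and not ranked at 1.0 kcal/mol or less apart; the four numbers rest on the structures optimised at B3LYP-D3(BJ)/def2-SVP, on which the harmonic frequencies are computed at the same level; only the kind of energy changes; level and medium stay B3LYP-D3(BJ)/def2-SVP and the gas phase; each free energy is that of ideal gases at 1 atm and 298.15 K. In electronic energy, 9.8 kcal/mol is computed as the reaction energy of the phenyl member, 9.8 kcal/mol as that of the 4-(trifluoromethyl)phenyl member, one and the same value to the tenth: no lower member is named. The reaction energies in free energy are 11.0 kcal/mol (the phenyl member) and 12.1 kcal/mol (the 4-(trifluoromethyl)phenyl member); the difference comes to 1.1 kcal/mol, and the lower value belongs to the phenyl member. The 4-(trifluoromethyl)phenyl member's reaction energy less the phenyl member's equals the energy of an exchange on paper, in which the 4-(trifluoromethyl)phenyl member's reaction runs forwards and the phenyl member's backwards. The shifts from electronic energy to free energy are +1.2 kcal/mol (the phenyl member) and +2.3 kcal/mol (the 4-(trifluoromethyl)phenyl member); with its sign, the difference is 0.0 kcal/mol before and +1.1 kcal/mol after the change, 1.1 kcal/mol apart. In this class, where 75 pairs of 67 reactions are counted, the median shift of a reaction energy is 1.5 kcal/mol in size, the median change of a difference 0.3 kcal/mol; eight in ten differences change by 0.5 kcal/mol or less; of 44 pairs with a lower member in electronic energy, that member is still the lower in free energy in 39, the other one in none, and the call is too close in 5; this pair was itself counted. If a further pair from the class is to be judged, carry the difference in electronic energy over unchanged; eight times out of ten the difference in free energy lies within 0.5 kcal/mol of that; the lower member stays the lower in 39 of 44 pairs that can be ranked; for a single reaction energy the median shift is 1.5 kcal/mol, two times the difference's 0.3 kcal/mol or more; whether the harmonic treatment is right in itself, these counts do not say. For this pair the rule is off by 1.1 kcal/mol, a miss outside the 0.5 kcal/mol that covers eight pairs in ten; no ranking can be given in electronic energy; in free energy the phenyl member is the lower.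

How often such an estimate holds was counted on some computed cases of the class; for further cases it may hold less often.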